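`[CH:4]#[N+:5][CH2-:1].c1ccc(C[CH:8]=[CH2:6])cc1>>c1ccc(C[C@@H:8]2[CH2:1][N:5]=[CH:4][CH2:6]2)cc1`

`[CH:4]#[N+:5][CH2-:1].COC(=O)[CH:8]=[CH2:6]>>COC(=O)[C@H:8]1[CH2:1][N:5]=[CH:4][CH2:6]1`

The two reactions shown share their class: either one, taken from left to right as drawn, is a 1,3-dipolar cycloaddition of a nitrile ylide to an alkene.

The single change between the two structures: the benzyl member has a benzyl group on C8 of the alkene, and the methoxycarbonyl member has a methoxycarbonyl group there. Left-hand side, both members: two separate molecules. One is the nitrile ylide, with C4 as the carbon end, triple-bonded to N5, and C1 as the methylene end, singly bonded to N5; N5 carries the formal plus charge, C1 the formal minus charge. The other is the alkene, with C6 as its terminal methylene and C8 as the carbon bearing the group, joined by a double bond. Right-hand side: one molecule, a five-membered ring. Its ring atoms in sequence are C8, C1, N5, C4, C6. Two bonds form, the same in both members: C4-C6 and C1-C8. C6-C8 drops to a single bond. The carbon-nitrogen triple bond of the left-hand side stands as a double bond on the right, and the formal charges are gone. The changed group sits on C8, itself an atom whose bonds change, on both sides: an alkene carbon on the left, a ring carbon bonded to C1 and C6 on the right.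

Lower means further towards the negative; at 1.0 kcal/mol or less apart, two reaction energies are too close to call; structures are not part of the comparison: reactants and products are the gas-phase ones in both media; right-hand side less left-hand side, taken between the separate, relaxed molecules of the two sides: that is either member's reaction energy; what is compared throughout is the electronic reaction energy at B3LYP-D3(BJ)/def2-SVP.

The reaction energies in the gas phase are -71.1 kcal/mol (the benzyl member) and -70.2 kcal/mol (the methoxycarbonyl member); neither is named as the lower, since 0.9 kcal/mol is too close to call.

For the reaction energy in a conductor-like polarizable continuum model of acetonitrile the calculation returns -70.7 kcal/mol for the benzyl member and -69.6 kcal/mol for the methoxycarbonyl member: the benzyl member is lower in reaction energy by 1.1 kcal/mol.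

Subtracting the benzyl member's reaction energy from the methoxycarbonyl member's gives the energy of a formal exchange: the methoxycarbonyl member's reaction forwards, the benzyl member's backwards.

Putting the conductor-like model of acetonitrile in place of the gas phase shifts the benzyl member's reaction energy by +0.4 kcal/mol and the methoxycarbonyl member's by +0.6 kcal/mol; the difference reads +0.9 kcal/mol in the gas phase and +1.1 kcal/mol in the conductor-like model of acetonitrile and so changes by 0.2 kcal/mol.

The count for this class covers 328 pairs built from 315 reactions: 0.4 kcal/mol is the median size of a difference's change, 0.5 kcal/mol that of a reaction energy's shift; in eight pairs out of ten the change is 0.7 kcal/mol or less; of 225 pairs with a lower member in the gas phase, that member is still the lower in the conductor-like model of acetonitrile in 216, the other one in none, and the call is too close in 9; the pairs counted for the class include this pair.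

If a further pair from the class is to be judged, estimate the difference in the conductor-like model of acetonitrile by the one in the gas phase; eight times out of ten the two lie within 0.7 kcal/mol; the ranking is kept in 216 of 225 ranked pairs; a difference changes by 0.4 kcal/mol in the median, a reaction energy on its own shifts by 0.5 kcal/mol: more, though not twice as much; agreement between the two settings is counted; the accuracy of the continuum model is a separate matter.

For this pair the rule is off by 0.2 kcal/mol, a miss within the 0.7 kcal/mol that covers eight pairs in ten; the call is too close in the gas phase; in the conductor-like model of acetonitrile the lower reaction energy belongs to the benzyl member.

How often such an estimate holds was counted on some computed cases of the class; for further cases it may hold less often.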